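The two reactants are `CC(=O)O` and `C=C=C(C)C`, and the whole change, with labels on the reacting atoms, is `C[C:3](O)=[O:4].C=[C:7]=[C:6](C)[CH3:5]>>C=[C:7]([C:3](C)(O)[OH:4])[C:6](C)=[CH2:5]`. In the acid, the carbonyl carbon C3 carries a methyl group, a hydroxyl group and the doubly bonded oxygen O4. In the allene, C7 is the central carbon of the cumulated system, joined on one side to a terminal methylene group and on the other to C6. C6 bears two methyl groups, and one of these is C5 with the hydrogen H5. As drawn, C3-C7 forms and O4-H5 forms, while C5-H5 breaks. C6-C7 drops to a single bond, C5-C6 rises to a double bond, and C3-O4 drops to a single bond. The product `[CH2:5]=[C:6](C)[C:7](=C)[C:3](C)(O)[OH:4]` therefore has two hydroxyl groups on C3 and a diene unit next to it. The reacting atoms form a ring of six at the transition state.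

A forecaster who saw only these structures reasoned as follows. The forecaster thought that the hydroxyl group on C3 would feed electron density into the carbonyl group, that this would make C3 a poor partner for the new carbon-carbon bond, and that it would make O4 a good acceptor for the hydrogen. The forecaster judged that a carbon with two hydroxyl groups would offer no strong pull from the product side, so a high barrier was expected. The forecaster reasoned that the hydrogen would move toward O4 before C3 closes onto C7, since O4 was thought to be the most reactive site of the acid and C3 the least reactive. The path was accordingly expected to run in two stages through one saddle point. The forecaster pictured the saddle point at a central degree of progress.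

Two conventions are needed to follow the path: energies are given in electronic energy at B3LYP-D3(BJ)/def2-SVP in the gas phase, unless something else is named, and a barrier is counted from the complex of the two partners, and bond orders are Wiberg bond orders in the IAO basis. The place to look on the reactant side is the six-membered arrangement itself, that is, the two contacts across the gap between the partners and the bond that still carries H5: at 25% of the stretch of the path in which the bonds change the electronic energy at B3LYP-D3(BJ)/def2-SVP in the gas phase is 31.2 kcal/mol above the complex of the two partners, with C3-C7 at 2.22 Å (bond order 0.17), O4-H5 at 1.62 Å (0.11), C5-H5 at 1.13 Å (0.79).

How high is the top of the climb? The path passes over a 41.3 kcal/mol barrier in electronic energy above the complex of the two partners at B3LYP-D3(BJ)/def2-SVP in the gas phase. On the same geometries, the second functional yields a 46.0 kcal/mol barrier in electronic energy above the complex of the two partners at ωB97M-V/def2-TZVP//B3LYP-D3(BJ)/def2-SVP in the gas phase. Regarding the height, the blind forecast of 38.0 kcal/mol for the barrier in electronic energy above the complex of the two partners at B3LYP-D3(BJ)/def2-SVP in the gas phase lies 3.3 kcal/mol under the calculated value. On where the saddle point stands, the blind forecast that the transition state would be central holds: judged by how far the bond changes have come, the transition state is central.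

What of the sequence of the hydrogen transfer and the carbon-carbon bond? The forecast that O4-H5 would change before C3-C7 along the path has the numbers leaning against it: the bond orders early on the path put C3-C7 slightly ahead, though not by enough on every measure for a firm call. For the form of the path as a whole, the forecast that the path would run in two stages does not hold: the path has a single stage.

What remains is the product end, where the things to look at are the new bond at C3, the hydroxyl group that now contains H5, and the distance of H5 from the carbon it left: at 98% of the stretch of the path in which the bonds change the electronic energy at B3LYP-D3(BJ)/def2-SVP in the gas phase is 8.7 kcal/mol above the complex of the two partners, with C3-C7 at 1.59 Å (bond order 0.91), O4-H5 at 0.97 Å (0.80), C5-H5 at 1.93 Å (0.05).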